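`C[C:9]#[N+:3][C-:1](C)[C:8](C)=[O:4]>>C[c:9]1[n:3][c:1](C)[c:8](C)[o:4]1`

`C[C:9]#[N+:3][C-:1](C(F)(F)F)[C:8](C)=[O:4]>>C[c:9]1[n:3][c:1](C(F)(F)F)[c:8](C)[o:4]1`

One class holds both reactions shown: taken from left to right as drawn, either one is a ring closure of a C-acyl nitrile ylide to an oxazole.

The single change between the two structures: the methyl member has a methyl group on C1 where the trifluoromethyl member has a trifluoromethyl group. The bond changes are the same for both members. On the left-hand side stands an open chain: C9 is triply bonded to a positively charged N3, N3 is bonded to a negatively charged C1, and C1 is bonded to the acyl carbon C8, which is double-bonded to O4. On the right-hand side stands a neutral five-membered ring of O4, C9, N3, C1 and C8. The one new connection is C9-O4, which closes the ring; no connection is lost. Writing the ring with localised bonds, C9-N3 is triple on the left and double on the right, C1-C8 is single on the left and double on the right, and C8-O4 is double on the left and single on the right. The formal charges on N3 and C1 are gone on the right. On both sides the changed group is attached to C1, so it sits on an atom of the changing C1-C8 bond. C1 is two bonds from C9 and two from O4, so the group stands further off from the new bond.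

Either member's reaction energy is a difference between the reactant and the product, each at its lowest located minimum: right-hand side less left-hand side; lower means more negative or less positive, and a lower member is named only where the two differ by more than 1.0 kcal/mol; the same structures, those optimised at B3LYP-D3(BJ)/def2-SVP, are used at both levels; what is compared throughout is the electronic reaction energy in the gas phase.

The methyl member's reaction energy at B3LYP-D3(BJ)/def2-SVP amounts to -44.0 kcal/mol, the trifluoromethyl member's to -41.0 kcal/mol, so that the methyl member lies 3.0 kcal/mol lower.

At ωB97M-V/def2-TZVP, -52.3 kcal/mol is computed as the reaction energy of the methyl member, -48.1 kcal/mol as that of the trifluoromethyl member; the difference comes to 4.2 kcal/mol, and the lower value belongs to the methyl member.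

Subtracting the methyl member's reaction energy from the trifluoromethyl member's gives the energy of a formal exchange: the trifluoromethyl member's reaction forwards, the methyl member's backwards.

Between B3LYP-D3(BJ)/def2-SVP and ωB97M-V/def2-TZVP the shifts in reaction energy are -8.3 kcal/mol for the methyl member, -7.1 kcal/mol for the trifluoromethyl member; the difference reads +3.0 kcal/mol at B3LYP-D3(BJ)/def2-SVP and +4.2 kcal/mol at ωB97M-V/def2-TZVP and so changes by 1.2 kcal/mol.

For this class the count runs over 40 pairs, which draw on 41 reactions: signs aside, the median is 8.1 kcal/mol for a reaction energy's shift and 0.5 kcal/mol for a difference's change, and 0.9 kcal/mol bounds the change in eight pairs out of ten; for the 29 pairs that can be ranked at B3LYP-D3(BJ)/def2-SVP, the ranking at ωB97M-V/def2-TZVP is the same in 27, reversed in none and too close to call in 2; the pairs counted for the class include this pair.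

If a pair is a new one of this class, estimate the difference at ωB97M-V/def2-TZVP by the one at B3LYP-D3(BJ)/def2-SVP; eight times out of ten the two lie within 0.9 kcal/mol; in 27 of the 29 ranked pairs the lower member stays the same; one reaction energy alone shifts by 8.1 kcal/mol in the median, at least double the 0.5 kcal/mol of a difference; the 0.9 kcal/mol reflects how the differences scatter, not how accurate either level is.

This pair's own difference changes by 1.2 kcal/mol between the two settings, outside the rule's 0.9 kcal/mol; the ranking is the same both times: the methyl member lies lower at B3LYP-D3(BJ)/def2-SVP and at ωB97M-V/def2-TZVP.

How often such an estimate holds was counted on some computed cases of the class; for further cases it may hold less often.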